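`[H]/[N:4]=[C:2](/C)N.N[CH:9]=[O:1]`

Let us begin with what stays the same in both reactions. One partner is always `N[CH:9]=[O:1]`, and it brings C9 and O1. The other partner always brings N4 and C2, joined by a double bond, with a methyl group on C2. In both cases two new bonds close a ring of four atoms: N4-C9 forms and C2-O1 forms. With labels on the board, the amino member is `[H]/[N:4]=[C:2](/C)N.N[CH:9]=[O:1]>>C[C:2]1(N)[O:1][CH:9](N)[NH:4]1` and the hydrogen member is `[H]/[N:4]=[CH:2]/C.N[CH:9]=[O:1]>>C[CH:2]1[O:1][CH:9](N)[NH:4]1`.

What we change is the group on C2: an amino group in `[H]/N=C(/C)N`, a hydrogen in `[H]/N=C/C`. It sits directly on an atom that takes up a new bond. What does this do to the barrier? Which of the two new bonds responds, and where does the charge go?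

For the energies we fix our convention: barriers are counted from the complex of the two partners; unless something else is named they are given in electronic energy, in the gas phase, at ωB97M-V/def2-TZVP//B3LYP-D3(BJ)/def2-SVP. The calculation gives this for the swap: going from the hydrogen member to the amino member lowers the barrier in electronic energy above the complex of the two partners at ωB97M-V/def2-TZVP//B3LYP-D3(BJ)/def2-SVP in the gas phase by 8.5 kcal/mol, from 49.2 kcal/mol to 40.7 kcal/mol.

Now we look at the two transition states, and one more convention is due: the charges are IAO charges and the bond orders are of Wiberg's kind, in the IAO basis, at B3LYP-D3(BJ)/def2-SVP. The changed group stands on C2. We ask about C2-O1, and the calculation gives that the share of its change in bond order that C2-O1 has made at the transition state of the amino member, 22%, is smaller than that at the transition state of the hydrogen member, 50%. Then the other new bond, N4-C9, where the share of its change in bond order that N4-C9 has made at the transition state of the hydrogen member, 41%, is smaller than that at the transition state of the amino member, 76%. Within the amino member itself, at the transition state of the amino member, N4-C9 is further along than C2-O1. As for the place on the path, the transition state is central in both members.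

How is the charge spread over the four ring atoms? We start at C2, where the calculation gives that the charge on C2 at the transition state of the amino member, 0.40 e, is more positive than that at the transition state of the hydrogen member, 0.20 e. Its neighbour in the same partner is N4, and there the charge on N4 at the transition state of the hydrogen member, -0.60 e, is more negative than that at the transition state of the amino member, -0.42 e. On the side of the unchanged partner, the charge on C9 at the transition state of the hydrogen member, 0.34 e, and that at the transition state of the amino member, 0.33 e, are about the same. For the oxygen, the charge on O1 at the transition state of the hydrogen member, -0.53 e, is more positive than that at the transition state of the amino member, -0.72 e.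

Where does each step end? The calculation gives that the reaction energy in electronic energy between the minima at the two ends of the path at ωB97M-V/def2-TZVP//B3LYP-D3(BJ)/def2-SVP in the gas phase for the hydrogen member, 15.1 kcal/mol, is lower than that for the amino member, 16.6 kcal/mol.

We go back to the oxygen. Does the charge on O1 go along with the barrier in this pair?

In this pair the lower barrier in electronic energy above the complex of the two partners at ωB97M-V/def2-TZVP//B3LYP-D3(BJ)/def2-SVP in the gas phase goes with the more negative charge on O1 at the transition state.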